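In `C=CC[N+:2](=[CH2:8])[O-:4].CC(=O)O[CH:9]=[CH2:3]>>C=CC[N:2]1[CH2:8][CH2:3][C@@H:9](OC(C)=O)[O:4]1`, an allyl group sits on the nitrogen N2 of the left-hand molecule, next to that molecule's two reacting atoms, the methylene carbon C8 and the oxygen O4, and an acetoxy group sits on the reacting carbon C9 of the second molecule, whose other reacting carbon, C3, is a methylene end. The step drawn here, read from left to right, is a 1,3-dipolar cycloaddition of a nitrone to an alkene. The nitrone `C=CC[N+:2](=[CH2:8])[O-:4]` has a double bond from N2 to C8 and a single bond from N2 to O4, with a formal positive charge on N2 and a formal negative charge on O4. The alkene `[CH2:3]=[CH:9]OC(C)=O` has its double bond between C3 and C9, and C9 bears one hydrogen beside the oxygen of the acetoxy group. The product `C=CC[N:2]1[CH2:8][CH2:3][C@@H:9](OC(C)=O)[O:4]1` is one neutral molecule built on a saturated ring of five atoms, running N2, C8, C3, C9, O4 and back to N2. Two bonds form: C8-C3 joins the methylene carbon of the nitrone to the methylene end of the alkene, and O4-C9 joins the nitrone oxygen to the acetoxy-bearing carbon. C8-N2 drops to a single bond, and C3-C9 drops to a single bond. On the product side C9 is a stereocentre, drawn with one configuration, and carries two oxygens, O4 of the ring and the oxygen of the acetoxy group. N2 there has three single bonds, to the allyl group, C8 and O4, and the formal charges of the nitrone are gone. The comparison is of electronic energies in the gas phase; only the level of the energy changes: the geometries are those of B3LYP-D3(BJ)/def2-SVP; reaction energies are differences between the separate, relaxed molecules of the two sides. From M06-2X/def2-TZVP to ωB97M-V/def2-TZVP this step's reaction energy goes from -39.7 kcal/mol to -41.5 kcal/mol: a shift of -1.8 kcal/mol. In this class, with 482 steps counted, the shift has a median of -1.6 kcal/mol, eight of ten from -2.5 kcal/mol to -0.8 kcal/mol; this step, one of those counted, lies inside that span. As to a further step of the class, take 1.6 kcal/mol off the value at M06-2X/def2-TZVP, and the result estimates its reaction energy at ωB97M-V/def2-TZVP, allowing 0.9 kcal/mol, as far as that span reaches from the median; such a margin covers the move from one level to the other and says nothing of the error left at the second. Applied to this step, the rule turns -39.7 kcal/mol into -41.3 kcal/mol (less 1.6 kcal/mol), against -41.5 kcal/mol at ωB97M-V/def2-TZVP; the difference, 0.2 kcal/mol, is inside the margin.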